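Which bonds have to be made and which broken, label by label, can be read from the step as drawn: `FC(F)(F)O[C:3](/[CH:8]=[CH:9]/CCC[CH:4]=[CH2:7])=[CH2:6]>>FC(F)(F)O[C:3]1=[CH:8][C@@H:9]2CCC[C@@H:4]2[CH2:7][CH2:6]1`. The step drawn here, read from left to right, is an intramolecular Diels-Alder reaction. Two bonds form, C9-C4 and C6-C7. No bond breaks outright: C9-C8, C3-C6 and C4-C7 each drops to a single bond, and C8-C3 rises to a double bond. The reactant is an open chain with no ring. Its diene runs over C6, C3, C8 and C9, with double bonds at C3-C6 and C9-C8, and C6 is a methylene end. C3 carries the trifluoromethoxy group through its oxygen, while C8 and C9 bear one hydrogen each. A chain of three methylene groups links C9 to C4, and C4 with C7 makes up a terminal vinyl group, C7 being its methylene end. The product is bicyclic. C3, C8, C9, C4, C7 and C6 make up a six-membered ring, C9, C4 and the three methylene groups make up a five-membered ring, and the two rings share C9-C4. In this product C6 and C7 are methylene carbons, and C9 and C4 are stereocentres with one hydrogen each. Each reaction energy is taken between the reactant and the product, each at its lowest located minimum; the comparison is of electronic energies in the gas phase; one set of geometries, optimised at B3LYP-D3(BJ)/def2-SVP, serves both levels. This step's reaction energy is -36.0 kcal/mol at M06-2X/def2-TZVP and -39.0 kcal/mol at ωB97M-V/def2-TZVP; the shift is -3.0 kcal/mol. For this class (360 counted steps), the same change of level shifts the reaction energy by -3.2 kcal/mol in the median, by -4.0 kcal/mol to -2.5 kcal/mol in eight of ten; among those counted, this step lies inside that span. As to a further step of the class, its reaction energy at M06-2X/def2-TZVP less 3.2 kcal/mol stands for the one at ωB97M-V/def2-TZVP, give or take 0.8 kcal/mol (how far that span reaches from its median); the margin is on the shift between the two levels alone, not on how accurate either level is. For this step the rule yields -36.0 kcal/mol less 3.2 kcal/mol, that is -39.2 kcal/mol, where ωB97M-V/def2-TZVP gives -39.0 kcal/mol, a gap of 0.2 kcal/mol, inside the margin.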